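`C/[N:4]=[C:8](\C1OCCO1)[N-:6][N+:9]#[C:2]c1ccccc1`

A phenyl ring sits on C2 and a methyl group on N4 in the step `C/[N:4]=[C:8](\C1OCCO1)[N-:6][N+:9]#[C:2]c1ccccc1>>C[n:4]1[c:8](C2OCCO2)[n:6][n:9][c:2]1-c1ccccc1`. C8, the neighbour of N4, bears a dioxolane ring. N6 carries the formal negative charge and N9 the formal positive charge, and N9 is drawn with a triple bond to C2. The chain runs N4, C8, N6, N9, C2, so joining its two ends closes a ring. The ring in the product has five members, three of them nitrogen.

The step drawn here, read from left to right, is a ring closure of an N-imidoyl nitrile imine to a 4H-1,2,4-triazole.

Which bonds change as drawn? C2-N4 forms, and it joins the carbon with the phenyl ring to the nitrogen with the methyl group. C8-N4 drops to a single bond. N6-C8 gains double-bond character. C2-N9, drawn triple on the left, ends up inside the new ring.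

How high does the saddle point of this step lie, and how much does that height depend on the level of theory? The saddle point and the minima on both sides were optimised at B3LYP-D3(BJ)/def2-SVP, and every other level here is a single point on those geometries. Energies are given in electronic energy at B3LYP-D3(BJ)/def2-SVP in the gas phase and a barrier is counted from the reactant at its lowest located minimum, unless something else is named. The climb from the reactant to the saddle point comes out as a 4.1 kcal/mol barrier above the reactant at its lowest located minimum, in electronic energy at B3LYP-D3(BJ)/def2-SVP in the gas phase.

What do the other levels give for this same saddle point? One single point on the optimised structures yields a 4.6 kcal/mol barrier above the reactant at its lowest located minimum, in electronic energy at B3LYP/6-31G(d)//B3LYP-D3(BJ)/def2-SVP in the gas phase. The next one gives a 4.2 kcal/mol barrier above the reactant at its lowest located minimum, in electronic energy at ωB97X-D/def2-SVP//B3LYP-D3(BJ)/def2-SVP in the gas phase. The remaining one returns a 5.0 kcal/mol barrier above the reactant at its lowest located minimum, in electronic energy at M06-2X/6-311+G(d,p)//B3LYP-D3(BJ)/def2-SVP in the gas phase.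

Where does the step end, with the triazole ring closed? The calculation places the product at a -56.1 kcal/mol reaction energy between the reactant and the product, each at its lowest located minimum, in electronic energy at B3LYP-D3(BJ)/def2-SVP in the gas phase. Taking the single points in the same order, the opening one yields a -55.4 kcal/mol reaction energy between the reactant and the product, each at its lowest located minimum, in electronic energy at B3LYP/6-31G(d)//B3LYP-D3(BJ)/def2-SVP in the gas phase. The next one gives a -64.3 kcal/mol reaction energy between the reactant and the product, each at its lowest located minimum, in electronic energy at ωB97X-D/def2-SVP//B3LYP-D3(BJ)/def2-SVP in the gas phase. The remaining one returns a -61.5 kcal/mol reaction energy between the reactant and the product, each at its lowest located minimum, in electronic energy at M06-2X/6-311+G(d,p)//B3LYP-D3(BJ)/def2-SVP in the gas phase.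

How large is the gap between each of these levels and the level of the geometry, for the barrier of this one saddle point? Take the levels once again in the same order. Going from B3LYP-D3(BJ)/def2-SVP to B3LYP/6-31G(d)//B3LYP-D3(BJ)/def2-SVP, in electronic energy in the gas phase, moves the barrier, counted from the reactant at its lowest located minimum, by 0.5 kcal/mol: the two values count as about the same. For the next single point, going from B3LYP-D3(BJ)/def2-SVP to ωB97X-D/def2-SVP//B3LYP-D3(BJ)/def2-SVP, in electronic energy in the gas phase, moves the barrier, counted from the reactant at its lowest located minimum, by 0.1 kcal/mol: the two values count as about the same. And for the remaining one, going from B3LYP-D3(BJ)/def2-SVP to M06-2X/6-311+G(d,p)//B3LYP-D3(BJ)/def2-SVP, in electronic energy in the gas phase, moves the barrier, counted from the reactant at its lowest located minimum, by 0.9 kcal/mol: the two values count as about the same.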